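The forecaster could see the structures, the bonds that change, the level, the medium and the question asked. It could see no number of the calculation: neither an energy, nor a length, nor a bond order. The reaction as drawn is `CC(C)Cc1ccc(-[c:7]2[n:9][n:4][n:1](C)[n:3]2)o1>>CC(C)Cc1ccc([C:7]#[N+:3][N-:1]C)o1.[N:9]#[N:4]`.

The step drawn here, read from left to right, is a loss of dinitrogen from a 2,5-disubstituted tetrazole to a nitrile imine.

The reactant holds a five-membered ring of C7, N9, N4, N1 and N3, and C7 is the one carbon in that ring. N1 bears the methyl group. C7 bears a furan ring, which carries an isobutyl group on the carbon at the far side of its oxygen. On the product side N9 and N4 leave as dinitrogen. C7 is drawn triply bonded to N3, which has a formal positive charge, and N3 is bonded to N1, which has a formal negative charge and keeps the methyl group. Two bonds break as drawn, C7-N9 and N1-N4. Three questions stood open: how high the barrier is, how long the two breaking bonds are at the transition state, and where that state lies between the two ends.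

The forecaster reasoned that the furan ring would conjugate with the developing triple bond between C7 and N3. It thought that this would lower the energy of the nitrile imine part of the transition state. The forecaster mistakenly assumed that the methyl group, which is a weak electron donor, would help to carry the negative charge on N1. It judged that neither group would be strongly activating. The forecaster reasoned that the loss of dinitrogen would sacrifice the stabilisation of the ring, and it concluded that the barrier should stay in the usual range for such a unimolecular loss. The forecaster thought that N1-N4 would be intrinsically weaker than C7-N9. It expected the negative charge to settle on N1. The forecaster concluded that N1-N4 should be the further stretched of the two at the transition state, and that C7-N9 should stay the shorter. The forecaster pictured both bonds as plainly stretched, with the fragments still unseparated. It inferred that the new triple bonds would still be incomplete. The forecaster concluded that the transition state should be central between reactant and products.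

Energies are given in electronic energy at ωB97M-V/def2-TZVP//B3LYP-D3(BJ)/def2-SVP in the gas phase, unless something else is named, and a barrier is counted from the reactant at its lowest located minimum. For the change as a whole the calculation arrives at a reaction energy in electronic energy between the separate, relaxed molecules of the two sides at ωB97M-V/def2-TZVP//B3LYP-D3(BJ)/def2-SVP in the gas phase that comes to 25.5 kcal/mol. The step itself requires a barrier in electronic energy above the reactant at its lowest located minimum at ωB97M-V/def2-TZVP//B3LYP-D3(BJ)/def2-SVP in the gas phase that comes to 51.6 kcal/mol. The blind forecast of 40.0 kcal/mol for the barrier in electronic energy above the reactant at its lowest located minimum at ωB97M-V/def2-TZVP//B3LYP-D3(BJ)/def2-SVP in the gas phase came out 11.6 kcal/mol too low.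

Next come the two breaking bonds. The optimised structures have C7-N9 measuring 1.36 Å at the reactant end of the path and C7-N9 measuring 1.81 Å at the transition state. The forecast of 1.95 Å for C7-N9 came out 0.14 Å too long, which counts as a hit. The nitrogen-nitrogen bond of the pair shows N1-N4 measuring 1.33 Å at the reactant end of the path and N1-N4 measuring 2.09 Å at the transition state. For this distance, the forecast of 2.15 Å for N1-N4 came out 0.06 Å too long, which counts as a hit.

How far have the bonds come at the saddle point? By bond order is meant the Wiberg bond order in the IAO basis, by charge the IAO charge, at B3LYP-D3(BJ)/def2-SVP. Along the path the bonds change in one stage. The two breaking bonds carry a bond order of 0.53 for C7-N9 at the transition state and a bond order of 0.38 for N1-N4. Elsewhere in the ring there are a bond order of 1.81 for C7-N3, a bond order of 2.47 for N4-N9 and a bond order of 1.42 for N3-N1. C7-N9 has covered 60% of the way to its product bond order, and N1-N4 has covered 72% of the way to its product bond order. The two breaking bonds have made 66% of their change in bond order on average, and the calculation assigns a synchronicity of 0.91 at the transition state. The blind forecast that the transition state would be central does not hold: the saddle point is late.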